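What happens to the atoms in this step: `COC(=O)[C@@:1]12[C@](C)(SC)C[C@@H:3]([CH:2]=[N:9]1)[N:8]=[N:5]2>>COC(=O)[C:1]1=[N:9][CH:2]=[CH:3]C[C@@]1(C)SC.[N:8]#[N:5]`?

Start with what sits on the reacting atoms in the drawing. C1 carries the ester group, and its neighbour in the ring is a quaternary carbon that bears a methyl group and a methylthio group. C3 carries one hydrogen and is joined to a ring methylene group, which links it to that quaternary carbon. C2 carries one hydrogen, and the three nitrogens N5, N8 and N9 carry no substituent.

The step drawn here, read from left to right, is a retro-Diels-Alder loss of dinitrogen from the bicyclic adduct of an azine and an alkene.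

In the reactant, C1 and C3 are the two bridgehead carbons. Three bridges of two atoms each join them: N5 and N8 with a double bond between them, N9 and C2 with a double bond between them, and the quaternary carbon with the methylene group. The bridge of N5 and N8 is the one that leaves. C1-N5 breaks, and N8-C3 breaks in the same step. N5-N8 rises to a triple bond, and the two nitrogens depart as dinitrogen. The other product, `COC(=O)[C:1]1=[N:9][CH:2]=[CH:3]C[C@@]1(C)SC`, is a single ring of six atoms. In it C1-N9 rises to a double bond, C2-N9 drops to a single bond and C3-C2 rises to a double bond. C1 now bears N9 as its one nitrogen, and C3 bears none.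

Electronic energies in the gas phase, barriers from the reactant at its lowest located minimum; both levels on geometries from B3LYP-D3(BJ)/def2-SVP.

Between B3LYP-D3(BJ)/def2-SVP and ωB97M-V/def2-TZVP this step's barrier moves by +3.3 kcal/mol: from 5.5 kcal/mol to 8.8 kcal/mol.

That move has a median of +3.3 kcal/mol in its class (376 steps computed alike) and runs from +2.8 kcal/mol to +3.8 kcal/mol in eight of ten: this step lies inside that span.

For a next step of this class computed alike: add the class's median to the barrier at B3LYP-D3(BJ)/def2-SVP and allow for 0.5 kcal/mol: in eight of ten or more of these steps the sum lay that near the barrier at ωB97M-V/def2-TZVP.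

Taken as it is, this step's barrier at B3LYP-D3(BJ)/def2-SVP misses the one at ωB97M-V/def2-TZVP by 3.3 kcal/mol; once the median is added the distance is 0.0 kcal/mol (the sum: 8.8 kcal/mol): within the allowance.

This step belongs to the 376 steps counted.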